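A: On seeing `O[C:8]1=[N:7]C[CH:6]=[N:9]N1` and `O[C@:8]12N[N:9]1[C@H:6]1C[N:7]21`, the forecaster thought of two carbon-nitrogen double bonds adding to each other across a ring.

B: Let me read the drawing for myself. The reactant is a six-membered ring. C8 carries the hydroxyl group and is doubly bonded to N7. C6 is doubly bonded to N9. A methylene carbon links N7 to C6, and a ring nitrogen with a hydrogen links N9 to C8.

A: Yes. C8-N9 forms and C6-N7 forms, both in the same step. C8-N7 drops to a single bond, and C6-N9 drops to a single bond. So the product holds a four-membered ring of C8, N7, C6 and N9, with a three-membered ring on either side of it.

B: How did the reasoning go from there to a barrier?

A: The forecaster reasoned that an addition of this kind would be electronically costly. It reasoned that three fused small rings would add to that cost, and that the loss of both double bonds would make the step strongly endothermic. The forecaster judged that the geometric cost should stay small, since the ring already keeps the atoms near one another. A very high barrier was expected from all this.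

B: And the place of the saddle point?

A: The forecaster argued that an endothermic step should have a transition state like the product, so a late one was expected. Both new bonds should then already be fairly short.

B: Equally short?

A: The forecaster thought the hydroxyl group would donate into its double bond and enrich C8 (probably a mistake, since such donation enriches the far atom, N7). It reasoned that C6-N7 would therefore be somewhat more advanced, and that C8-N9 would be a little longer.

B: Then to the optimised saddle point. What about the bond at the hydroxyl carbon?

A: The reacting atoms form a ring of four atoms there, and the geometry has C8-N9 at 1.92 Å at the transition state. On that distance, the forecast of 2.05 Å for C8-N9 came out 0.13 Å too long, which counts as a hit.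

B: And the other new bond?

A: The same structure has C6-N7 at 1.56 Å, to be set beside C6-N7 at 1.49 Å at the product end of the path. The blind forecast of 1.95 Å for C6-N7 at the transition state came out 0.39 Å too long.

B: Lengths are one gauge. How far have the bonds come by bond order?

A: A convention for that: bond orders are Wiberg bond orders in the IAO basis and charges are IAO charges, at B3LYP-D3(BJ)/def2-SVP. By this gauge C8-N9 has covered 35% of the way to its product bond order at the transition state, while C6-N7 has covered 80% of the way to its product bond order.

B: And the two double bonds?

A: The saddle point shows C8-N7 with a bond order of 1.04 and C6-N9 with a bond order of 1.08.

B: Do the charges move?

A: On the nitrogen of the C8-N9 pair the calculation finds -0.18 e on N9 at the reactant end of the path and -0.48 e on N9 at the transition state. Its carbon partner carries 0.42 e on C8 at the reactant end of the path and 0.56 e on C8 at the transition state.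

B: Where on the path does that put the saddle point?

A: Averaged, the two forming bonds have made 58% of their change in bond order on average. As to position, the blind forecast that the transition state would be late does not hold: the saddle point is central.

B: Is there any pause on the way?

A: The path runs in one stage, with a synchronicity of 0.61 at the transition state.

B: Now the energies. Under which convention?

A: For everything that comes now, the level is M06-2X/def2-TZVP//B3LYP-D3(BJ)/def2-SVP in the gas phase and the energies are given in electronic energy, unless something else is named; a barrier is counted from the minimum at the reactant end of the path. The cage lies at a reaction energy of 76.7 kcal/mol in electronic energy between the minima at the two ends of the path at M06-2X/def2-TZVP//B3LYP-D3(BJ)/def2-SVP in the gas phase.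

B: How high is the climb, and does the functional matter?

A: Computed on the geometry's own footing it is a barrier of 104.9 kcal/mol in electronic energy above the minimum at the reactant end of the path at B3LYP-D3(BJ)/def2-SVP in the gas phase. A second functional yields a barrier of 96.3 kcal/mol in electronic energy above the minimum at the reactant end of the path at ωB97M-V/def2-TZVP//B3LYP-D3(BJ)/def2-SVP in the gas phase. The reference value is a barrier of 97.1 kcal/mol in electronic energy above the minimum at the reactant end of the path at M06-2X/def2-TZVP//B3LYP-D3(BJ)/def2-SVP in the gas phase.

B: And against that value?

A: The blind forecast of 70.0 kcal/mol for the barrier in electronic energy above the minimum at the reactant end of the path at M06-2X/def2-TZVP//B3LYP-D3(BJ)/def2-SVP in the gas phase came out 27.1 kcal/mol too low.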